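Look with me at the ring of six reacting atoms at the saddle point of this reaction: `C/[CH:7]=[N:2]/N.[CH3:8][NH:4][NH2:1]>>[NH:4]=[CH2:8].C[CH:7]([NH:2]N)[NH2:1]`. Walk round it and you pass N1, C7, N2, H8, C8 and N4, then N1 again. What changes along that ring? You can read it off the drawn structures. N1-C7 forms and H8-N2 forms. C8-H8 breaks and N4-N1 breaks. C7-N2 drops to a single bond, and C8-N4 rises to a double bond. So H8 passes from C8 to N2, N1 passes from N4 to C7, and `C=N` leaves as one product beside `CC(N)NN`.

The saddle point and the minima on both sides were optimised at B3LYP-D3(BJ)/def2-SVP, and each other level you meet today is a single point on those geometries. What is open? How high is the barrier at that level? What do the other levels give for this same saddle point? How far apart do the numbers lie?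

One convention comes before any number: energies are given in electronic energy at B3LYP-D3(BJ)/def2-SVP in the gas phase, unless something else is named, and a barrier is counted from the separated molecules. For this step the calculation gives a barrier of 53.3 kcal/mol in electronic energy above the separated molecules at B3LYP-D3(BJ)/def2-SVP in the gas phase. Which level comes next? Take the one that carries the same basis set and stands apart by its dispersion term. There, on the same geometries, you get a barrier of 60.8 kcal/mol in electronic energy above the separated molecules at B3LYP/def2-SVP//B3LYP-D3(BJ)/def2-SVP in the gas phase. The third level has another functional and another basis set, and on those geometries it yields a barrier of 55.8 kcal/mol in electronic energy above the separated molecules at ωB97M-V/def2-TZVP//B3LYP-D3(BJ)/def2-SVP in the gas phase.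

Now turn to the two ends of the reaction. For the structures of the optimisation you have a -11.3 kcal/mol reaction energy in electronic energy between the separate, relaxed molecules of the two sides at B3LYP-D3(BJ)/def2-SVP in the gas phase. Next stands a -9.8 kcal/mol reaction energy in electronic energy between the separate, relaxed molecules of the two sides at B3LYP/def2-SVP//B3LYP-D3(BJ)/def2-SVP in the gas phase. Then comes a -15.8 kcal/mol reaction energy in electronic energy between the separate, relaxed molecules of the two sides at ωB97M-V/def2-TZVP//B3LYP-D3(BJ)/def2-SVP in the gas phase.

How far apart are the barriers, level by level? Take the dispersion term of the geometry's own level: at B3LYP-D3(BJ)/def2-SVP, in electronic energy, the D3(BJ) dispersion term lowers the barrier, counted from the separated molecules, by 7.5 kcal/mol. And for the third level, set against B3LYP-D3(BJ)/def2-SVP, ωB97M-V/def2-TZVP//B3LYP-D3(BJ)/def2-SVP raises the barrier, counted from the separated molecules, by 2.5 kcal/mol, both in electronic energy in the gas phase.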